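`COC(=O)c1ccc([C:4]([C:6](C)=[CH2:8])=[N+:5]=[N-:2])cc1`

Which bonds have to be made and which broken, and does C8-N2 stand among them? Read them off the reaction as drawn: `COC(=O)c1ccc([C:4]([C:6](C)=[CH2:8])=[N+:5]=[N-:2])cc1>>COC(=O)c1ccc([C:4]2=[C:6](C)[CH2:8][N:2]=[N:5]2)cc1`. The step drawn here, read from left to right, is a 1,5-electrocyclisation of a vinyldiazo compound to a 3H-pyrazole.

Now you can answer. C8-N2 forms, and it is the one new bond; no pair of bonded atoms comes apart altogether. What is the starting molecule? Look at C4, the diazo carbon. On one side it is joined to a benzene ring, which has a methyl ester group para to C4. On the other side it is joined to the alkene carbon C6. C4 is doubly bonded to N5, and N5 is doubly bonded to the terminal nitrogen N2; as drawn, N5 bears the positive formal charge and N2 the negative one. C6 bears a methyl group and is doubly bonded to C8, a methylene end with two hydrogens. You can trace a chain of five atoms, C8, C6, C4, N5, N2, with the two atoms of the new bond at its ends. What happens along the carbon part of that chain? C8-C6 drops to a single bond, and C6-C4 rises to a double bond; next along the chain, C4-N5 drops to a single bond. And what is new in the product? You now have a five-membered ring of C4, C6, C8, N2 and N5. C8 bears N2 beside its two hydrogens, and the molecule carries no formal charge.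

Electronic energies in the gas phase, barriers from the reactant at its lowest located minimum; both levels on geometries from B3LYP-D3(BJ)/def2-SVP. This step's barrier reads 28.3 kcal/mol at M06-2X/def2-TZVP and 25.1 kcal/mol at ωB97M-V/def2-TZVP, a move by -3.2 kcal/mol. The 65 steps of its class computed alike show -3.4 kcal/mol in the median for that change, eight of ten between -3.8 kcal/mol and -3.0 kcal/mol: this step lies inside that span. The barrier at ωB97M-V/def2-TZVP of a next step computed alike is estimated by its barrier at M06-2X/def2-TZVP with the class's median added, give or take 0.4 kcal/mol: eight of ten or more of the counted steps lay inside. Taken as it is, this step's barrier at M06-2X/def2-TZVP misses the one at ωB97M-V/def2-TZVP by 3.2 kcal/mol; with the median added it reads 24.9 kcal/mol and misses by 0.2 kcal/mol: within the allowance. This step is not among the 65 steps counted.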